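The case is drawn as `Cc1on[c:7]([C:4]([N:1]2[CH2:2]CC(Oc3ccc4c(c3)CCN(C3CCC3)CC4)C[CH2:5]2)=[O:3])[cH:6]1`. A neural network potential named OrbMol v2 provided both energies and geometries. Reading from the far end, a cyclobutyl group sits on the ring nitrogen of an azepine, and that azepine shares one edge with a benzene ring. An ether oxygen on the benzene ring leads across to a piperidine, attached at the ring carbon opposite N1. Two methylene carbons, C2 and C5, flank N1 inside the piperidine, and its third bond runs out to the carbonyl carbon C4. C4 carries O3 and connects through C7 to an isoxazole ring, where C6 is the ring neighbour of C7 and a methyl group stands on the carbon beyond it. The bond C4-N1 is the moving part, with the whole ether tail behind the piperidine as a passenger. No bond forms or breaks: this is a rotation around the bond from carbon to nitrogen in a tertiary amide.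

The drawing leaves several matters open. Which ring carbon shares the side of O3 at each end, and do the two ends differ in anything the drawing holds? How does the angle around C4-N1 run through the top of the path? What becomes of the bond itself and of the geometry at N1 there? Does the isoxazole ring stay still while the amide turns? And what does the passage cost?

Take the ends first. The side of O3 is held by C5 in the form it leaves and by C2 in the form it reaches. The drawing makes C5 and C2 equivalent: the two ends differ only in how the rest is folded.

The dihedral angles then trace the turn. In the form it leaves the dihedral angle O3-C4-N1-C5 is about 10°, at the saddle point 62°, in the form it reaches about 175°. In the form it leaves the dihedral angle O3-C4-N1-C2 is about 180°, at the saddle point -62°, in the form it reaches about -10°. At the saddle point both groups on N1 lean toward O3, one on each face of the carbonyl plane.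

The bonds and the nitrogen follow the same course. C4-N1 moves from 1.35 Å through 1.42 Å in the transition structure to 1.35 Å. The total of the bond angles around N1 goes from 360° in the form it leaves to about 335° at the saddle point and to 360° in the form it reaches. C4-O3 runs from 1.22 Å through 1.21 Å at the transition state to 1.22 Å. The potential imitates ωB97M-V with def2-TZVPD. C7-C4 turns as well on the way. The tilt about C7-C4, counted from flat, goes from about 40° in the form it leaves to about 0° at the transition state and to about 40° in the form it reaches.

The energies close the account. Barriers count from the starting minimum, in gas-phase electronic energy. The turn crosses a 16.0 kcal/mol barrier. The path was traced from one starting conformer. The end lies at 0.0 kcal/mol against the start, which counts as level. Only one of the two paths over the top was followed.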